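`C[C:3](=O)[O:5]/[CH:1]=[CH:7]\[C:9](c1cccc(F)c1)=[O:4]>>C[C:3](=O)[O:4]/[C:9](c1cccc(F)c1)=[CH:7]\[CH:1]=[O:5]`

`C[C:3](=O)[O:5]/[CH:1]=[CH:7]\[C:9](c1ccccn1)=[O:4]>>C[C:3](=O)[O:4]/[C:9](c1ccccn1)=[CH:7]\[CH:1]=[O:5]`

Read from left to right, both reactions drawn here are of one class: each is a 1,5-shift of an acyl group between the two oxygens of an enol ester of a 1,3-dicarbonyl compound.

The reacting framework is the same in both reactions. Each reactant carries an acetyl group, with its carbonyl carbon C3, bound through O5 to the alkene carbon C1. C1 is double-bonded to C7, and C7 is bonded to the ketone carbon C9, which bears the carbonyl oxygen O4. As drawn, O5 and C9 stand on the same side of the C7-C1 double bond. In each reaction the bond O4-C3 forms and the bond O5-C3 breaks. C9-C7 rises to a double bond and C1-O5 rises to a double bond, while O4-C9 drops to a single bond and C7-C1 drops to a single bond. The two reactions differ in one group, the aromatic ring on C9. In the 3-fluorophenyl member this is a benzene ring with a fluorine atom meta to the ring carbon bound to C9. In the 2-pyridyl member it is a pyridine ring joined to C9 through the ring carbon next to the ring nitrogen. C9 belongs to neither the forming bond nor the breaking bond; it is bonded directly to O4, the oxygen that receives the acetyl group. Each product is an isomer of its reactant: the acetyl group stands on O4, the ring stays on C9, C9 is double-bonded to C7, and C1 with O5 forms an aldehyde group.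

The barriers are told in electronic energy, in the gas phase; the energies at both levels rest on the geometries optimised at B3LYP-D3(BJ)/def2-SVP; either member's barrier starts from the reactant at its lowest located minimum; two barriers that lie 1.0 kcal/mol or less apart count as too close to call. At B3LYP/def2-SVP the calculation gives 13.3 kcal/mol for the 3-fluorophenyl member and 16.4 kcal/mol for the 2-pyridyl member: the two lie 3.1 kcal/mol apart, and the 3-fluorophenyl member has the lower barrier. The 3-fluorophenyl member's barrier stands at 13.4 kcal/mol and the 2-pyridyl member's at 14.4 kcal/mol at B3LYP-D3(BJ)/def2-SVP: 1.0 kcal/mol apart, and so too close to call. The change from B3LYP/def2-SVP to B3LYP-D3(BJ)/def2-SVP moves the 3-fluorophenyl member's barrier by +0.1 kcal/mol and the 2-pyridyl member's by -2.0 kcal/mol: the gap (the 2-pyridyl member's barrier less the 3-fluorophenyl member's) goes from +3.1 kcal/mol to +1.0 kcal/mol and so moves by 2.1 kcal/mol. With 311 pairs of 235 reactions of this class counted, a gap moves by 0.2 kcal/mol in the median where a barrier moves by 0.6 kcal/mol (sizes alone), and by 1.0 kcal/mol or less in eight pairs of ten; 179 of the pairs have a gap that is called at B3LYP/def2-SVP: at B3LYP-D3(BJ)/def2-SVP the order is kept in 159 of these, turned round in none and too close to call in 20; this pair is among those counted. Should a further pair of this class come up, carry the gap over from B3LYP/def2-SVP to B3LYP-D3(BJ)/def2-SVP unchanged and allow 1.0 kcal/mol, which covers eight cases of ten; a single barrier is another matter: its median move, 0.6 kcal/mol, is at least twice the gap's, 0.2 kcal/mol; what is counted is how the change of level carries through a pair, not the error of either level. With 2.1 kcal/mol, the move of this pair's gap lies beyond the 1.0 kcal/mol that eight of ten keep; the 3-fluorophenyl member has the lower barrier at B3LYP/def2-SVP; at B3LYP-D3(BJ)/def2-SVP the two are too close to call.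

How often such an estimate holds was counted on some computed cases of the class; for further cases it may hold less often.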